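`c1coc(/[C:2](=[CH:6]\CCC[CH:9]=[CH2:3])[CH:4]=[CH2:5])c1`

Let us start with what we can read off the board. C2 carries a furyl group and stands between C4 and C6. C4 is double-bonded to the methylene end C5, and C2 is double-bonded to C6. C6 is joined through three methylene groups to C9, which is double-bonded to the methylene end C3. The reaction as drawn is `c1coc(/[C:2](=[CH:6]\CCC[CH:9]=[CH2:3])[CH:4]=[CH2:5])c1>>c1coc([C:2]2=[CH:4][CH2:5][CH2:3][C@H:9]3CCC[C@@H:6]32)c1`.

As drawn, from left to right, this step is an intramolecular Diels-Alder reaction.

Two bonds form, C6-C9 and C5-C3. C2-C4 rises to a double bond, while C6-C2, C4-C5 and C3-C9 drop to single bonds. The product carries a six-membered ring fused to a five-membered ring. The transition state on our path is trans.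

What would we expect from these structures? The forecaster reasoned that the extended diene must rotate into its s-cis form, at a cost counted from the lowest reactant minimum. It thought the furyl group should ease the barrier somewhat. The forecaster argued that the plain alkene gives only a weak electronic push, and it reasoned that the reaction would lean on the entropic benefit of being intramolecular. The forecaster expected the short tether to twist the forming ring, and it reasoned that this saddle point would lie above the most relaxed option. For the whole step, the forecaster reasoned that trading two pi bonds for two sigma bonds should pay off. It expected lost conjugation with the furyl group and the cost of the trans-fused rings to hold that gain back, but it was mistaken about the furyl group, which stays conjugated, now with the C2-C4 double bond.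

Before any energy goes on the board we fix a convention: unless the sentence names something else, read every energy as electronic energy at ωB97M-V/def2-TZVP on geometries from B3LYP-D3(BJ)/def2-SVP in the gas phase and every barrier as measured from the reactant at its lowest located minimum.

The calculation gives a 26.6 kcal/mol barrier at ωB97M-V/def2-TZVP//B3LYP-D3(BJ)/def2-SVP in the gas phase, in electronic energy, above the reactant at its lowest located minimum. The blind forecast of 28.0 kcal/mol for the barrier in electronic energy above the reactant at its lowest located minimum at ωB97M-V/def2-TZVP//B3LYP-D3(BJ)/def2-SVP in the gas phase was 1.4 kcal/mol too high, which counts as a hit.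

Zero-point energy is the vibrational energy that a molecule keeps even in its lowest vibrational level. With that term included, we have a 27.2 kcal/mol barrier at ωB97M-V/def2-TZVP//B3LYP-D3(BJ)/def2-SVP in the gas phase, in electronic energy with zero-point energy, above the reactant at its lowest located minimum. Enthalpy comes next, with a 26.0 kcal/mol barrier at ωB97M-V/def2-TZVP//B3LYP-D3(BJ)/def2-SVP in the gas phase, in enthalpy, above the reactant at its lowest located minimum. Free energy brings a 29.5 kcal/mol barrier at ωB97M-V/def2-TZVP//B3LYP-D3(BJ)/def2-SVP in the gas phase, in free energy (harmonic, 1 atm), above the reactant at its lowest located minimum. The other standard state gives a 29.5 kcal/mol barrier at ωB97M-V/def2-TZVP//B3LYP-D3(BJ)/def2-SVP in the gas phase, in free energy (harmonic, 1 M), above the reactant at its lowest located minimum. Treating the low modes after Grimme, we arrive at a 28.7 kcal/mol barrier at ωB97M-V/def2-TZVP//B3LYP-D3(BJ)/def2-SVP in the gas phase, in free energy (low modes after Grimme, 1 atm), above the reactant at its lowest located minimum. The same treatment at the other standard state gives a 28.7 kcal/mol barrier at ωB97M-V/def2-TZVP//B3LYP-D3(BJ)/def2-SVP in the gas phase, in free energy (low modes after Grimme, 1 M), above the reactant at its lowest located minimum.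

So far every count has started at the reactant at its lowest located minimum. The minimum at the reactant end of the path is a starting point of its own. Counted from there, we have a 26.4 kcal/mol barrier at ωB97M-V/def2-TZVP//B3LYP-D3(BJ)/def2-SVP in the gas phase, in electronic energy, above the minimum at the reactant end of the path.

Where does the step lead? The step has a reaction energy of -38.4 kcal/mol at ωB97M-V/def2-TZVP//B3LYP-D3(BJ)/def2-SVP in the gas phase, in electronic energy, between the minima at the two ends of the path. We also write down a reaction energy of -38.2 kcal/mol at ωB97M-V/def2-TZVP//B3LYP-D3(BJ)/def2-SVP in the gas phase, in electronic energy, between the reactant and the product, each at its lowest located minimum. The blind forecast of -38.0 kcal/mol for the reaction energy in electronic energy between the reactant and the product, each at its lowest located minimum at ωB97M-V/def2-TZVP//B3LYP-D3(BJ)/def2-SVP in the gas phase was 0.2 kcal/mol too high, which counts as a hit. The board also carries a reaction energy of -36.7 kcal/mol at B3LYP-D3(BJ)/def2-SVP in the gas phase, in electronic energy, between the minima at the two ends of the path.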